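How high is the barrier of this step, and how much does that number depend on the calculation behind it?

Begin with the groups on and next to the reacting atoms, which can be read straight off the drawing: `C[C:2]1=[C:7](c2ccc(Cl)cc2)[C@H:3]2CC[C@@H:8]1[C:6]2=[O:4]>>C[C:2]1=[CH:8]CC[CH:3]=[C:7]1c1ccc(Cl)cc1.[C-:6]#[O+:4]`. As drawn, from left to right, this step is a cheletropic loss of carbon monoxide from a cyclic ketone to a diene.

The reactant is a bicyclic ketone. Its six-membered carbocycle is spanned by a one-carbon bridge, and that bridge is the carbonyl group. C6 is the carbonyl carbon, double-bonded to O4 and single-bonded to the two bridgehead carbons, C3 and C8. Each bridgehead bears one hydrogen and is also bonded to one of two methylene groups, which are bonded to each other. C3 is bonded to C7, and C8 is bonded to C2. C2 and C7 are the two carbons of the ring alkene. C7 carries a para-chlorophenyl group and C2 carries a methyl group, so neither alkene carbon bears a hydrogen.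

Two bonds break in this step: C3-C6 and C8-C6. These are the two links that hold the carbonyl bridge to the ring. C6 and O4 depart as carbon monoxide, where the C6-O4 double bond of the ketone is drawn as a triple bond, with a formal negative charge on C6 and a formal positive charge on O4. C3-C7 rises to a double bond. C2-C8 rises to a double bond. C7-C2 drops to a single bond. The six-membered ring remains, in the diene `C[C:2]1=[CH:8]CC[CH:3]=[C:7]1c1ccc(Cl)cc1`. C3 and C8 are now alkene carbons, each still bearing its one hydrogen.

On geometries from B3LYP-D3(BJ)/def2-SVP throughout: electronic energies in the gas phase, with barriers from the reactant at its lowest located minimum. -2.9 kcal/mol: by so much this step's barrier moves from B3LYP-D3(BJ)/def2-SVP, 37.6 kcal/mol, to B3LYP-D3(BJ)/def2-TZVP, 34.7 kcal/mol. The 378 steps of its class computed alike show -3.5 kcal/mol in the median for that change, eight of ten between -4.0 kcal/mol and -2.7 kcal/mol: this step lies inside that span. For a next step of this class computed alike: add the class's median to the barrier at B3LYP-D3(BJ)/def2-SVP and allow for 0.8 kcal/mol: so near the sum came to the barrier at B3LYP-D3(BJ)/def2-TZVP in eight of ten or more of these steps. This step's own sum, 34.1 kcal/mol, misses its barrier at B3LYP-D3(BJ)/def2-TZVP by 0.6 kcal/mol: within the allowance.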